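The chloro member: `Cl/[CH:8]=[CH:4]/[CH2:6][N:9]=[N+:1]=[N-:3]>>Cl[C@H:8]([N:3]=[N+:1]=[N-:9])[CH:4]=[CH2:6]`. The 3-nitrophenyl member: `O=[N+]([O-])c1cccc(/[CH:8]=[CH:4]/[CH2:6][N:9]=[N+:1]=[N-:3])c1>>O=[N+]([O-])c1cccc([C@H:8]([N:3]=[N+:1]=[N-:9])[CH:4]=[CH2:6])c1`. Read from left to right, both reactions drawn here are of one class: each is a [3,3]-sigmatropic shift of an allylic azide (Winstein rearrangement).

What stays the same in both reactions is the set of reacting atoms and the bonds that change among them. Each starting molecule is an allylic azide built on a chain of three carbons. C6 is a methylene carbon, joined by a single bond to C4 and carrying the azide through N9, and C4 is joined to C8 by a double bond. The azide runs from N9 through the central N1 to the terminal N3. In both reactions, the new bond N3-C8 forms and the bond N9-C6 breaks. C6-C4 rises to a double bond, and C4-C8 drops to a single bond. N3, terminal in the starting azide, is the atom through which the azide is attached in the product, and N9 is terminal there. The one group that is changed stands directly on C8: the chloro member has a chlorine atom at this position, and the 3-nitrophenyl member has a benzene ring, bonded to C8 through one ring carbon and carrying a nitro group two ring bonds away from that carbon. C8 is thus an atom that gains a bond, the one to N3. In each product, C8 carries the changed group, one hydrogen, the azide through N3, and C4, which forms a terminal vinyl group with C6 as its methylene end.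

The level B3LYP-D3(BJ)/def2-SVP and the gas phase apply to every barrier here; both kinds of energy are computed on one set of geometries, optimised at B3LYP-D3(BJ)/def2-SVP, with the harmonic frequencies from there; both members' barriers are counted from the reactant at its lowest located minimum; two barriers that lie 1.0 kcal/mol or less apart count as too close to call; 298.15 K and 1 atm, ideal gas, are the conditions of the free energies. In electronic energy, the chloro member has a barrier of 27.1 kcal/mol and the 3-nitrophenyl member one of 25.8 kcal/mol; the 3-nitrophenyl member's is the lower by 1.3 kcal/mol. For the chloro member the barrier in free energy is 27.1 kcal/mol, for the 3-nitrophenyl member it is 25.6 kcal/mol; the 3-nitrophenyl member's is the lower by 1.5 kcal/mol. The chloro member's barrier moves by 0.0 kcal/mol from electronic energy to free energy, the 3-nitrophenyl member's by -0.2 kcal/mol; the gap, the 3-nitrophenyl member's barrier less the chloro member's, goes from -1.3 kcal/mol to -1.5 kcal/mol: a move of 0.2 kcal/mol. With 106 pairs of 82 reactions of this class counted, by size, the median move is 0.1 kcal/mol for a barrier and 0.3 kcal/mol for a gap, and eight gaps of ten move by 0.6 kcal/mol or less; the order that is called in electronic energy, in 92 pairs, stands in free energy in 87, is turned round in none and is too close to call in 5; this pair is among those counted. Should a further pair of this class come up, the gap in free energy is estimated as the gap in electronic energy, plus or minus 0.6 kcal/mol in eight cases of ten; a single barrier moves no further here than a gap: 0.1 kcal/mol in the median against 0.3 kcal/mol; what is counted is what the change of the kind of energy does to a pair's gap, not the error of the harmonic treatment. Worked on this pair: a move of 0.2 kcal/mol, within the allowance of 0.6 kcal/mol; the order of the two holds, with the 3-nitrophenyl member the lower in electronic energy as in free energy.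

How often such an estimate holds was counted on some computed cases of the class; for further cases it may hold less often.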